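`Fc1cccc(/[CH:2]=[CH:7]\[CH2:3][SiH3:6])c1`

A: Si6-C2 forms. Si6-C3 breaks. The reaction as drawn is `Fc1cccc(/[CH:2]=[CH:7]\[CH2:3][SiH3:6])c1>>Fc1cccc([C@@H:2]([CH:7]=[CH2:3])[SiH3:6])c1`. The step drawn here, read from left to right, is a 1,3-silyl shift of an allylsilane.

B: Take me through the drawing, atom by atom.

A: On the left, Si6 carries three hydrogens and stands on the methylene carbon C3. C3 is joined to C7, and C7 is joined by a double bond to C2, which bears the fluorinated benzene ring. On the right, Si6 stands on C2, which now carries the ring, Si6, C7 and one hydrogen, and C7 and C3 make up a vinyl group. C2 is a stereocentre in that drawing, with four different groups on it.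

B: So the double bond moves as well.

A: It does. C3-C7 rises to a double bond and C7-C2 drops to a single bond, in the same step. The ring and its fluorine keep their bonds as drawn.

B: That leaves Si6 passing from C3 to C2, with C7 between them in the chain of three carbons. On what footing do we count energies and bonds?

A: Unless something else is named, an energy here is an electronic energy at B3LYP-D3(BJ)/def2-SVP in the gas phase, and a barrier is counted from the minimum at the reactant end of the path. By bond order is meant the Wiberg bond order in the IAO basis, by charge the IAO charge.

B: Then follow Si6 along the path.

A: Look at Si6-C3 and Si6-C2 on the climb. 26% into the stretch of the path in which the bonds change, the electronic energy at B3LYP-D3(BJ)/def2-SVP in the gas phase stands at 39.1 kcal/mol above the minimum at the reactant end of the path; Si6-C2 is 2.58 Å long (bond order 0.08), Si6-C3 is 2.17 Å long (0.55).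

B: Where does the transition state lie?

A: The transition state lies at 46% of the stretch of the path in which the bonds change. The step carries a barrier in electronic energy above the minimum at the reactant end of the path at B3LYP-D3(BJ)/def2-SVP in the gas phase that comes to 47.0 kcal/mol. Right beside it stands a barrier in electronic energy above the minimum at the reactant end of the path at ωB97M-V/def2-TZVP//B3LYP-D3(BJ)/def2-SVP in the gas phase that comes to 47.4 kcal/mol.

B: Do Si6-C3 and Si6-C2 change together, or one after the other?

A: Along the path Si6-C2 lags behind Si6-C3.

B: Where has each bond reached its midpoint?

A: Si6-C3 is half changed at 31% of the stretch of the path in which the bonds change. Si6-C2 is half changed at 61% of that stretch.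

B: What do Si6-C2 and Si6-C3 look like further on?

A: 76% into the stretch of the path in which the bonds change, the electronic energy at B3LYP-D3(BJ)/def2-SVP in the gas phase stands at 31.3 kcal/mol above the minimum at the reactant end of the path; Si6-C2 is 2.08 Å long (bond order 0.69), Si6-C3 is 2.71 Å long (0.06). At 76% of that stretch the path is not yet at its end: the energy there lies 27.3 kcal/mol above the minimum at the product end of the path. The step has a reaction energy in electronic energy between the minima at the two ends of the path at B3LYP-D3(BJ)/def2-SVP in the gas phase that comes to 4.0 kcal/mol.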